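Bonds to make and break, reading `Fc1cc(F)cc([C:8](=[O:5])[CH2:2][B:3]2OCCCO2)c1>>Fc1cc(F)cc([C:8]([O:5][B:3]2OCCCO2)=[CH2:2])c1`: B3-O5 forms and B3-C2 breaks. The step drawn here, read from left to right, is a 1,3-shift of boron from carbon to oxygen in an alpha-boryl ketone.

Left side: a ketone. C8 is the carbonyl carbon, double-bonded to O5, and it carries C2 and a phenyl ring with two fluorines, each meta to C8. C2 is a methylene carbon standing between C8 and B3, with four neighbours in all: those two atoms and two hydrogens. B3 has three bonds on this side, one to C2 and two to ring oxygens. That ring counts six atoms: one boron, two oxygens and three methylene carbons in a chain. Note the connectivity: B3 and O5 are unbonded here, at the two ends of the chain B3-C2-C8-O5.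

Right side: an isomer of the ketone, with the same atoms joined differently. C2-C8 rises to a double bond. C8-O5 drops to a single bond. C2 is now a methylene end with three neighbours, C8 and its two hydrogens. C8 is an alkene carbon bearing O5 and the difluorophenyl ring. O5 has two neighbours, C8 and B3, which makes it a bridge between the alkene carbon and the boron ring. B3 is bonded to three oxygens, O5 and the two of the ring, and to no carbon. Formal charges: none on either side.

By reaction energy is meant the difference between the reactant and the product, each at its lowest located minimum; electronic energies in the gas phase are used throughout; the two levels differ in how the energy is computed, not in the structures: the geometries are those of B3LYP-D3(BJ)/def2-SVP. For this step the calculation gives a reaction energy of -13.2 kcal/mol at M06-2X/def2-TZVP and of -9.6 kcal/mol at ωB97M-V/def2-TZVP: the reaction energy shifts by +3.6 kcal/mol. In this class, with 88 steps counted, the shift has a median of +3.2 kcal/mol, eight of ten from +2.5 kcal/mol to +3.7 kcal/mol; this step is among those counted and lies inside that span. With a further step of this class in hand, the estimate of the reaction energy at ωB97M-V/def2-TZVP is the value at M06-2X/def2-TZVP plus 3.2 kcal/mol, with a margin of 0.7 kcal/mol, that span's farthest reach from its median; that margin is on the change of level alone. Worked on this step, -13.2 kcal/mol plus 3.2 kcal/mol makes -10.0 kcal/mol, against -9.6 kcal/mol at ωB97M-V/def2-TZVP, 0.4 kcal/mol away, inside the margin; the rule aside, 3.6 kcal/mol separates the value at M06-2X/def2-TZVP from the value at ωB97M-V/def2-TZVP.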